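How high is the barrier when a methyl carbon and a hydrogen change partners around one ring, and what does its transition state look like?

Let us begin with what the forecaster could see: the two structures, the bonds that change, the level and the medium. It saw no number of the calculation. So we start, as it did, from the drawings.

Partner A is `[CH3:1][C:5]([NH2:2])=O`, which bears C1, N2, H2 and C5, and partner B is `[H]/[N:4]=[N:7]/N=C`, which bears N4 and N7. C1 is the methyl carbon of partner A and sits on C5, the carbonyl carbon, and N2 carries H2. In partner B, N4 and N7 are joined by a double bond. In this step C1-C5 and N2-H2 break, and C1-N7 and H2-N4 form. C5-N2 rises to a double bond and N7-N4 drops to a single bond. At the transition state the reacting atoms form a ring of six atoms.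

From there the forecaster reasoned that the methyl carbon would be the decisive part. That carbon would have to be partly bonded to C5 and N7 at once, with both bonds long and weak. The forecaster argued that breaking C1-C5 would bring no easy stabilization. The forecaster concluded that the barrier would stand above anything typical of transfers that move only hydrogen.

For the geometry, the forecaster pictured the methyl carbon roughly midway between C5 and N7. C1-N7 should be longer than a formed bond but within bonding reach. The forecaster thought the hydrogen would be further along because that motion should be easier. The forecaster assumed that bond making and bond breaking would be equally far along. It concluded that the transition state would be central.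

Now to the calculation. Barriers are counted from the separated molecules; unless something else is named they are given in electronic energy, in the gas phase, at ωB97M-V/def2-TZVP//B3LYP-D3(BJ)/def2-SVP. Start with the two partners in their transition-state shapes: the 150.2 kcal/mol of electronic energy to distort partner A, the 9.5 kcal/mol of electronic energy to distort partner B and the electronic interaction energy of -88.3 kcal/mol between them add up to the barrier of 71.4 kcal/mol in electronic energy above the separated molecules at B3LYP-D3(BJ)/def2-SVP in the gas phase. The height you asked about comes to a barrier of 87.2 kcal/mol in electronic energy above the separated molecules at ωB97M-V/def2-TZVP//B3LYP-D3(BJ)/def2-SVP in the gas phase. The blind forecast of 65.0 kcal/mol for the barrier in electronic energy above the separated molecules at ωB97M-V/def2-TZVP//B3LYP-D3(BJ)/def2-SVP in the gas phase came out 22.2 kcal/mol too low.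

Next, the ring itself. For the migrating hydrogen, the computed path has H2-N4 at 1.03 Å at the product end of the path and H2-N4 at 1.06 Å at the transition state. The forecast of 1.32 Å for H2-N4 came out 0.26 Å too long. For the methyl carbon, the optimised path has C1-N7 at 1.45 Å at the product end of the path and C1-N7 at 2.24 Å at the transition state. The forecast of 2.05 Å for C1-N7 came out 0.19 Å too short.

For the hydrogen's old bond, the path has N2-H2 at 1.02 Å at the reactant end of the path and N2-H2 at 1.72 Å at the transition state. For the methyl carbon's old bond, it has C1-C5 at 1.52 Å at the reactant end of the path and C1-C5 at 2.13 Å at the transition state. The saddle point has a single imaginary frequency of 574i cm-1. In that motion, C1-C5 makes up 50% of the stretching of the four forming and breaking bonds in the imaginary mode, and N2-H2 makes up 27% of the stretching of the four forming and breaking bonds in the imaginary mode.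

Bond orders are Wiberg bond orders in the IAO basis and charges are IAO charges, at B3LYP-D3(BJ)/def2-SVP. How far has each bond come? Along the path the bonds change in one stage, and along the path N2-H2 and H2-N4 change together. N2-H2 has made 83% of its change in bond order at the transition state, and H2-N4 has made 81% of its change in bond order. Of the bonds to the methyl carbon, C1-C5 has made 60% of its change in bond order, and C1-N7 has made 35% of its change in bond order. On average the four forming and breaking bonds stand at 65% of their change in bond order. The blind forecast that the transition state would be central does not hold: this is a late transition state.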